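Two reactions to keep side by side. The hydrogen member: `O=[C:1]1[O:5][C@@H:10]2[CH:11]=[CH:2][C@@:6]1(F)[CH:9]=[CH:8]2>>O=[C:1]=[O:5].F[c:6]1[cH:2][cH:11][cH:10][cH:8][cH:9]1`. The 2-thienyl member: `O=[C:1]1[O:5][C@H:10]2[CH:11]=[CH:2][C@:6]1(F)[CH:9]=[C:8]2c1cccs1>>O=[C:1]=[O:5].F[c:6]1[cH:2][cH:11][cH:10][c:8](-c2cccs2)[cH:9]1`. Each of the two reactions drawn here, read from left to right, is a retro-Diels-Alder loss of carbon dioxide from the bicyclic adduct of a 2-pyrone and an alkyne.

The single change between the two structures is on C8: it carries a hydrogen in the hydrogen member and a 2-thienyl group in the 2-thienyl member, that group being a thiophene ring joined through a carbon next to its sulfur. The rest of the two drawings is identical. Each reactant is bicyclic, with bridgehead carbons C6 and C10 linked by three bridges of two atoms each. One bridge is the lactone unit, C1 and O5, where C1 is the carbonyl carbon. The other two bridges are the double bonds C2-C11 and C9-C8. C6 bears the fluorine and C10 a hydrogen.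

Two bonds break, the same two in both members: C6-C1 and C10-O5. No bond forms between atoms that were apart. C1 and O5 leave with the carbonyl oxygen as carbon dioxide, and O5-C1 rises to a double bond. The six carbons C6, C2, C11, C10, C8 and C9 remain as one ring, which comes out as a benzene ring. C8 belongs to neither breaking bond. It sits next to C10, which loses its bond to O5, and two bonds from C6, with C9 between them. The hydrogen member gives fluorobenzene; the 2-thienyl member gives a fluorobenzene with the 2-thienyl group still on C8.

The numbers compared are electronic energies in the gas phase; either member's barrier starts from the reactant at its lowest located minimum; no structure is optimised anew for either level: the geometries are those of B3LYP-D3(BJ)/def2-SVP; gaps of 1.0 kcal/mol or less are left uncalled. At B3LYP-D3(BJ)/def2-SVP the calculation gives 13.1 kcal/mol for the hydrogen member and 14.9 kcal/mol for the 2-thienyl member: the two lie 1.8 kcal/mol apart, and the hydrogen member has the lower barrier. The hydrogen member comes to a barrier of 11.7 kcal/mol at B3LYP-D3(BJ)/def2-TZVP, the 2-thienyl member to one of 13.4 kcal/mol; between the two lies a gap of 1.7 kcal/mol, the hydrogen member being the lower. The hydrogen member's barrier moves by -1.4 kcal/mol from B3LYP-D3(BJ)/def2-SVP to B3LYP-D3(BJ)/def2-TZVP, the 2-thienyl member's by -1.5 kcal/mol; the gap, the 2-thienyl member's barrier less the hydrogen member's, goes from +1.8 kcal/mol to +1.7 kcal/mol: a move of 0.1 kcal/mol. For the 329 pairs counted in this class, which 247 reactions make up, a single barrier moves by a median of 1.6 kcal/mol, the gap of a pair by a median of 0.2 kcal/mol, signs left aside; eight of ten gaps stay within 0.3 kcal/mol; of the 129 pairs whose gap is called at B3LYP-D3(BJ)/def2-SVP, the order at B3LYP-D3(BJ)/def2-TZVP is the same in 111, the reverse in none and too close to call in 18; this pair is among those counted. Turning to a further pair of the class, what the gap is at B3LYP-D3(BJ)/def2-SVP serves as the estimate at B3LYP-D3(BJ)/def2-TZVP, and eight of ten stay within 0.3 kcal/mol of that; the barriers themselves move at least twice as far: 1.6 kcal/mol in the median against 0.2 kcal/mol; the 0.3 kcal/mol comes from the spread of the gaps' moves and says nothing of the error of either level. This pair's own move of the gap, 0.1 kcal/mol, lies within the 0.3 kcal/mol that covers eight cases of ten; the hydrogen member has the lower barrier at B3LYP-D3(BJ)/def2-SVP and at B3LYP-D3(BJ)/def2-TZVP alike: the order holds.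

How often such an estimate holds was counted on some computed cases of the class; for further cases it may hold less often.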